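`O=[S:9]1(=O)[CH2:3][CH:2]=[CH:5][CH:7]=[C:4](C2OCCO2)[CH2:6]1`

C3-S9 and C6-S9: these two bonds have to break in `O=[S:9]1(=O)[CH2:3][CH:2]=[CH:5][CH:7]=[C:4](C2OCCO2)[CH2:6]1>>O=[S:9]=O.C1COC([C:4](/[CH:7]=[CH:5]\[CH:2]=[CH2:3])=[CH2:6])O1`, and no new pair of atoms has to bond. As drawn, from left to right, this step is a cheletropic loss of sulfur dioxide from a 2,7-dihydrothiepine 1,1-dioxide to a hexa-1,3,5-triene whose middle double bond is cis along the chain.

What do you see at the reacting atoms? The reactant `O=[S:9]1(=O)[CH2:3][CH:2]=[CH:5][CH:7]=[C:4](C2OCCO2)[CH2:6]1` is a seven-membered ring of one sulfur and six carbons. S9 carries two oxygens, and its two ring neighbours, C3 and C6, are methylene carbons. Between those two carbons runs the chain C2, C5, C7, C4, where C2 is double-bonded to C5 and C7 to C4. C4, the neighbour of C6, bears a five-membered cyclic acetal, joined through the carbon between its two oxygens.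

And what comes out? S9 departs with its two oxygens as `O=S=O`, and the open chain `[CH2:3]=[CH:2]/[CH:5]=[CH:7]\[C:4](=[CH2:6])C1OCCO1` remains. In that chain, C3-C2 rises to a double bond, C5-C7 rises to a double bond and C4-C6 rises to a double bond, while C2-C5 drops to a single bond and C7-C4 drops to a single bond. You now have C3 and C6 as methylene ends.

Both barriers are electronic energies in the gas phase, counted from the reactant at its lowest located minimum, on geometries from B3LYP-D3(BJ)/def2-SVP. At M06-2X/def2-TZVP this step's barrier is 33.6 kcal/mol, at ωB97M-V/def2-TZVP 36.9 kcal/mol: a move by +3.3 kcal/mol. For that change the class's median is +2.7 kcal/mol over 109 steps computed alike; eight of ten lie between +2.5 kcal/mol and +3.0 kcal/mol; this step lies over the upper end of that span. For a next step computed alike expect the barrier at ωB97M-V/def2-TZVP within 0.3 kcal/mol of its barrier at M06-2X/def2-TZVP plus the class's median: the sum lay that near in eight of ten or more of the steps counted. Taken as it is, this step's barrier at M06-2X/def2-TZVP misses the one at ωB97M-V/def2-TZVP by 3.3 kcal/mol; with the median added the sum reads 36.3 kcal/mol and misses by 0.6 kcal/mol: outside the allowance. This step belongs to the 109 steps counted.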